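Which bonds change in `CC[N:2]=[N+:4]=[N-:6].COB(OC)[C:7]#[CH:9]>>CC[n:2]1[n:4][n:6][c:7](B(OC)OC)[cH:9]1`, and what barrier does this step have?

Two new bonds have to be made: N2-C9 and N6-C7. As drawn, from left to right, this step is a 1,3-dipolar cycloaddition of an azide to an alkyne. Take the two molecules one at a time. The azide `CC[N:2]=[N+:4]=[N-:6]` is a chain of three nitrogen atoms, N2, N4 and N6, with an ethyl group on N2, a formal plus charge on N4 and a formal minus charge on N6. The alkyne `[CH:9]#[C:7]B(OC)OC` has two carbon atoms joined by a triple bond: C9 bears a hydrogen, and C7 bears a boron atom that carries two methoxy groups. What is new in the product `CC[n:2]1[cH:9][c:7](B(OC)OC)[n:6][n:4]1` is a ring of five atoms, in which C9 stands between N2 and C7, and C7 stands between C9 and N6. The ring keeps the ethyl group on N2 and the boron group on C7, and the formal charges of the azide are gone. N2-N4 and N4-N6, drawn double in the azide, and C9-C7, drawn triple in the alkyne, become bonds of that ring.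

Gas phase, electronic energies, barriers from the complex of the two partners; the geometries come from B3LYP-D3(BJ)/def2-SVP. Between B3LYP-D3(BJ)/def2-SVP and B3LYP-D3(BJ)/def2-TZVP this step's barrier moves by +2.3 kcal/mol: from 16.3 kcal/mol to 18.6 kcal/mol. In its class, 34 steps computed alike, the same change comes to +2.0 kcal/mol in the median and to between +1.6 kcal/mol and +2.3 kcal/mol in eight of ten: this step lies at the upper edge of that span. For a next step computed alike expect the barrier at B3LYP-D3(BJ)/def2-TZVP within 0.4 kcal/mol of its barrier at B3LYP-D3(BJ)/def2-SVP plus the class's median: eight of ten or more of the counted steps lay inside. 2.3 kcal/mol is this step's miss with nothing added, 0.3 kcal/mol its miss with the median added (16.3 kcal/mol gives 18.3 kcal/mol, against 18.6 kcal/mol at B3LYP-D3(BJ)/def2-TZVP); the second is within the allowance. The 34 steps counted include this step.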